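The bonds to make and break, read off `C[C@@:2](c1cc(F)cc(F)c1)([CH2:5][CH:1]=[CH2:3])[CH:7]=[CH2:6]>>C/[C:2](c1cc(F)cc(F)c1)=[CH:7]\[CH2:6][CH2:3][CH:1]=[CH2:5]`: C3-C6 forms and C5-C2 breaks. I trace the chain to be sure of it. C2 is a quaternary carbon. It carries a methyl group, a difluorophenyl ring, C5 and C7. C5 is a methylene joined to C1, and C1 is double-bonded to the terminal C3. C7 is double-bonded to the terminal C6. So the chain runs C3, C1, C5, C2, C7, C6, and its two ends are the atoms that join.

The drawn product shows the other changes. C1-C5 rises to a double bond. C2-C7 rises to a double bond. C3-C1 drops to a single bond. C7-C6 drops to a single bond. C2 keeps its methyl group and its ring. In the product, C3 and C6 are neighbouring methylene carbons, and C5 is the terminal carbon of a double bond.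

As drawn, from left to right, this step is a Cope rearrangement.

Now I fix the structures. The saddle point and the minima on both sides are those optimised at B3LYP-D3(BJ)/def2-SVP in the gas phase. At that saddle point the reacting atoms form a ring of six atoms, in a chair. Every other level is a single point on these geometries. What is open? How high is the barrier? What is the reaction energy? What does each other level give for those two numbers?

I need a reference for every energy. Unless something else is named, barriers are counted from the reactant at its lowest located minimum and given in electronic energy, in the gas phase, at B3LYP-D3(BJ)/def2-SVP.

I begin where the geometries were found. The calculation places the saddle point at a 28.6 kcal/mol barrier in electronic energy above the reactant at its lowest located minimum at B3LYP-D3(BJ)/def2-SVP in the gas phase. For the whole step I have a -5.8 kcal/mol reaction energy in electronic energy between the reactant and the product, each at its lowest located minimum at B3LYP-D3(BJ)/def2-SVP in the gas phase.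

Next I keep the basis set and leave out the dispersion term. That single point gives a 30.7 kcal/mol barrier in electronic energy above the reactant at its lowest located minimum at B3LYP/def2-SVP//B3LYP-D3(BJ)/def2-SVP in the gas phase. For the whole step it gives a -8.6 kcal/mol reaction energy in electronic energy between the reactant and the product, each at its lowest located minimum at B3LYP/def2-SVP//B3LYP-D3(BJ)/def2-SVP in the gas phase. At B3LYP-D3(BJ)/def2-SVP, in electronic energy, the D3(BJ) dispersion term lowers the barrier, counted from the reactant at its lowest located minimum, by 2.1 kcal/mol.

Then I change to another functional on the same basis set, again as a single point. This calculation gives a 36.8 kcal/mol barrier in electronic energy above the reactant at its lowest located minimum at ωB97X-D/def2-SVP//B3LYP-D3(BJ)/def2-SVP in the gas phase. The step as a whole comes to a -5.0 kcal/mol reaction energy in electronic energy between the reactant and the product, each at its lowest located minimum at ωB97X-D/def2-SVP//B3LYP-D3(BJ)/def2-SVP in the gas phase. From B3LYP-D3(BJ)/def2-SVP to ωB97X-D/def2-SVP//B3LYP-D3(BJ)/def2-SVP the barrier, counted from the reactant at its lowest located minimum, rises by 8.2 kcal/mol; both barriers are in electronic energy in the gas phase.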